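`CCO[C:1]1=[CH:3][C@H:2]2[CH2:6][CH2:11][C@@H:4]1[C:7](C#N)=[C:8]2C#N>>CCO[c:1]1[cH:3][cH:2][c:8](C#N)[c:7](C#N)[cH:4]1.[CH2:6]=[CH2:11]`

`COC[C:1]1=[CH:3][C@H:2]2[CH2:6][CH2:11][C@@H:4]1[C:7](C#N)=[C:8]2C#N>>COC[c:1]1[cH:3][cH:2][c:8](C#N)[c:7](C#N)[cH:4]1.[CH2:6]=[CH2:11]`

The two reactions drawn here belong to one class: read from left to right, each is a retro-Diels-Alder loss of an alkene from a bicyclooctadiene to an arene.

One change separates the two: the ethoxy member carries an ethoxy group on C1, and the methoxymethyl member carries a methoxymethyl group on that same atom. Each reactant is a bicyclooctadiene with bridgeheads C2 and C4. Three two-carbon bridges join them. C3 and C1 are drawn with a double bond between them, with C3 on C2 and C1 on C4. C8 and C7 are also drawn with a double bond, each carries a cyano group, and C8 sits on C2 and C7 on C4. C6 and C11 are plain methylene carbons, with C6 on C2 and C11 on C4.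

In both reactions C2-C6 breaks and C4-C11 breaks. No bond forms between atoms that were apart. C11-C6 rises to a double bond, and that bridge leaves as ethylene. The remaining ring carbons become a benzene ring, with the cyano groups on the neighbouring atoms C7 and C8 and the varied group still on C1.

C1 holds neither breaking bond. It is next to C4, which loses a bond, and C3 lies between it and C2, the other atom that loses one. In the ethoxy member, C1 is bonded directly to oxygen. In the methoxymethyl member, C1 is bonded to a methylene carbon, and the oxygen sits on that carbon. The products are ethylene plus the ethoxy dicyanobenzene or the methoxymethyl dicyanobenzene.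

Gaps of 1.0 kcal/mol or less are left uncalled; electronic energy and the gas phase hold for every barrier here; the zero of both barriers is the reactant at its lowest located minimum; one set of geometries, from B3LYP-D3(BJ)/def2-SVP, serves both levels.

At B3LYP/def2-SVP the calculation gives 34.8 kcal/mol for the ethoxy member and 32.2 kcal/mol for the methoxymethyl member; the gap is 2.6 kcal/mol, and the lower barrier is the methoxymethyl member's.

The ethoxy member comes to a barrier of 32.5 kcal/mol at B3LYP-D3(BJ)/def2-SVP, the methoxymethyl member to one of 31.4 kcal/mol: the methoxymethyl member has the lower one, by 1.1 kcal/mol.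

Set against B3LYP/def2-SVP, B3LYP-D3(BJ)/def2-SVP moves the ethoxy member's barrier by -2.3 kcal/mol and the methoxymethyl member's by -0.8 kcal/mol; the methoxymethyl member's barrier less the ethoxy member's makes a gap of -2.6 kcal/mol before the change and of -1.1 kcal/mol after, a move of 1.5 kcal/mol.

Taking the counted pairs of the class together, 86 pairs of 83 reactions, a gap moves by 0.1 kcal/mol in the median where a barrier moves by 1.1 kcal/mol (sizes alone), and by 0.3 kcal/mol or less in eight pairs of ten; where the gap is called at B3LYP/def2-SVP, in 36 pairs, the order holds at B3LYP-D3(BJ)/def2-SVP in 35, turns in none and is too close to call in 1; this pair is among those counted.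

As for a further pair of this class, the gap at B3LYP/def2-SVP stands for the gap at B3LYP-D3(BJ)/def2-SVP, give or take 0.3 kcal/mol in eight cases of ten; the barriers themselves move at least twice as far: 1.1 kcal/mol in the median against 0.1 kcal/mol; none of these numbers says how accurate either level is.

Worked on this pair: a move of 1.5 kcal/mol, beyond the 0.3 kcal/mol that eight of ten keep; the methoxymethyl member has the lower barrier at B3LYP/def2-SVP and at B3LYP-D3(BJ)/def2-SVP alike: the order holds.

How often such an estimate holds was counted on some computed cases of the class; for further cases it may hold less often.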